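The case begins with `C=C(O)C(=O)NC`, drawn with labels as `O=[C:4]([C:7](O)=[CH2:5])[NH:9][CH3:3]`. It is a secondary amide. The carbonyl carbon C4 holds the nitrogen N9 on one side. N9 bears the hydrogen H9 and a methyl group. On its other side C4 holds the carbon C7, which bears a hydroxyl group and is doubly bonded to the terminal methylene carbon C5. The opening step divides this molecule in two: in step 1 C7-H9 forms and N9-H9 and C4-C7 break.

The product side consists of `[CH3:3][N:9]=[C:4]=O` and `[CH2:5]=[CH:7]O`. In the isocyanate the methyl group, N9 and C4 with its oxygen stay in one piece, and C4 is drawn with two double bonds, one to oxygen and one to nitrogen. N9-C4 rises to a double bond. The other molecule is an enol, in which C7 carries the hydroxyl group, the former H9 and the double bond to C5. Set side by side, the two drawings show a hydrogen, the one we call H9, on N9 in the reactant and on C7 in the product. The atoms C7, H9, N9 and C4 make up the ring of the transition state, a ring of four atoms. How high does such an arrangement lie?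

All energies here are electronic energies, without zero-point or thermal corrections, at B3LYP-D3/TZVP in the gas phase; a barrier counts from the side before its step, each molecule optimised on its own. Bond orders and charges are ours, at B3LYP-D3(BJ)/def2-SVP on the RGD1 data set's geometries; the energies, at B3LYP-D3/TZVP, are the set's own; it tied each saddle point to its reaction by a trained classifier and reports no path followed from any of them at a DFT level. For this fragmentation the calculation finds a barrier of 81.5 kcal/mol for step 1. The two fragments come out with a reaction energy of 19.9 kcal/mol for step 1, and the way back meets a reverse barrier of 61.6 kcal/mol for step 1.

How far has each of the three bonds come in the one picture at the saddle point? The bond orders are of Wiberg's kind, in the IAO basis and the charges are IAO charges, at B3LYP-D3(BJ)/def2-SVP on the data set's geometries. The distances in the four-atom ring are 1.32 Å for C7-H9 and 1.40 Å for N9-H9 and 1.88 Å for C4-C7 at the saddle point of step 1. The optimised structure shows a bond order of 0.43 for C7-H9, a bond order of 0.33 for N9-H9 and a bond order of 0.46 for C4-C7. Beside them it shows a bond order of 1.50 for N9-C4.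

Labels run through the whole chain; which of several like atoms carries a label into the next step is our convention and no finding.

The second step has the two molecules `O=[C:4]=[N:9][CH3:3]` and `O[CH:7]=[CH2:5]` as its reactant side. In these labelled drawings the methyl carbon on N9 is C3; we call one hydrogen on it H3. Between the two molecules, in step 2 C5-H3 and C3-C4 and C7-N9 form and C3-H3 breaks.

What results is a single molecule, `CC(O)N1CC1=O`, with labels `O=[C:4]1[N:9]([CH:7](O)[CH3:5])[CH2:3]1`. In it N9 is bonded to three carbons: C4, C3 and C7. C3 and C4 are bonded to each other as well as to N9, and a ring has closed. This ring is three-membered and contains the carbonyl carbon. Outside the ring, C7 carries N9, the hydroxyl group, the former H9 and C5. With H3 on it, C5 is a methyl group. C7-C5 drops to a single bond, and N9-C4 drops to a single bond. At the transition state the reacting atoms form a ring of six atoms.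

This addition carries a barrier of 58.2 kcal/mol for step 2, with a reaction energy of 14.3 kcal/mol for step 2. In the reverse direction stands a reverse barrier of 43.9 kcal/mol for step 2.

Four bonds are made or broken in this step; how far is each of them at the saddle point? The distances are 1.19 Å for C5-H3 and 2.25 Å for C3-C4 and 1.90 Å for C7-N9 and 1.74 Å for C3-H3 at the saddle point of step 2. For the hydrogen transfer the structure has a bond order of 0.71 for C5-H3 beside a bond order of 0.24 for C3-H3. The two new bonds between heavy atoms show a bond order of 0.45 for C7-N9 and a bond order of 0.19 for C3-C4. The two bonds that change in order alone show a bond order of 1.72 for N9-C4 and a bond order of 1.17 for C7-C5.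

From the first structure to the last, by the labels: C7-H9, C5-H3, C3-C4 and C7-N9 are there at the end and were not at the start; N9-H9, C4-C7 and C3-H3 were there at the start and are not at the end.

With the last structure reached, the two steps can be read as one sequence of computed steps, and it must be clear what such a reading shows. Does a molecule of the first structure ever arrive at the last one by these two steps? What other steps are open to the isocyanate and the enol when they meet?

No number here says that a molecule would take this road. Each step stands in the data set as an entry of its own, and we have laid them end to end: one entry's product side is the next entry's reactant side, and its energies in the two entries agree within 0.05 kcal/mol.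

One group of numbers places the landmarks of this road on a common scale. The end of this chain lies 34.2 kcal/mol above the starting molecule. The highest point of this chain is the saddle point of step 1, 81.5 kcal/mol above the starting molecule.

The other group concerns the single steps and how each barrier stands on the side beneath it. The largest barrier, 81.5 kcal/mol, is step 1's, and no rise to a later saddle point is larger: judged by electronic energy, step 1 is the slowest step of this chain. On the other saddle point: the saddle point of step 2 lies 78.1 kcal/mol above the starting molecule: the products of step 1 lie 19.9 kcal/mol above the starting molecule, and step 2's barrier of 58.2 kcal/mol comes on top of that.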